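On seeing `COC(OC)[C:7]1=[CH:2][C@@H:9]([B:8]2OCCO2)[CH:1]=[CH:4]1>>COC(OC)[C:7]1=[CH:4][C@H:1]([B:8]2OCCO2)[CH:9]=[CH:2]1`, the forecaster pictured a bridged arrangement with B8 partially bonded to both C9 and C1. It reasoned that the empty p orbital on boron would take up electron density from the highest occupied orbital of the diene. The forecaster reasoned that this interaction would allow the shift to pass with no radical or ionic intermediate.

The step drawn here, read from left to right, is a [1,5]-sigmatropic shift of a boryl group around a cyclopentadiene ring. The two sides of this step are mirror images of one molecule, which a drawing without stereo marks does not show: the step is degenerate.

What can be read off the drawing? The ring has five carbons: C7, C2, C9, C1 and C4. C9 and C1 are neighbours on it, and C7 stands between C2 and C4, bonded to neither C9 nor C1. C7 bears the carbon with two methoxy groups. B8 belongs to a second five-membered ring that holds two oxygens and two carbons. In the reactant, B8 stands on C9, and C7-C2 and C1-C4 are the double bonds. The B8-C9 bond breaks and the B8-C1 bond forms. C9-C2 and C4-C7 rise to double bonds, while C7-C2 and C1-C4 drop to single bonds. No bond in the methoxy groups or in the ring on boron forms or breaks.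

How high should the barrier be? The forecaster reasoned that the oxygens on boron would donate lone-pair density into it and lower its Lewis acidity. That should weaken the stabilising interaction in the bridged structure and raise the barrier relative to a boron with plain alkyl groups. The forecaster judged that the acetal group on C7 would neither push nor pull the migration. It would perturb the diene orbitals only mildly. The forecaster assumed that the ring would stay intact throughout.

How long should the two partial bonds be? The forecaster reasoned that each would be stretched beyond an ordinary boron-carbon single bond. It expected both to come out at one and the same length.

What should the transition state look like? The forecaster argued that a degenerate step must have a symmetric transition state, which is mistaken as a strict rule: such a step often has one, but need not. It expected that structure to lie midway between reactant and product.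

With the forecast laid out, the calculation takes the same questions in turn.

How high is the barrier? Here the level is ωB97X-D/def2-TZVP//B3LYP-D3(BJ)/def2-SVP in the gas phase, energies are told in electronic energy and a barrier is measured from the reactant at its lowest located minimum, save where something else is named. The calculation gives a barrier of 13.9 kcal/mol in electronic energy above the reactant at its lowest located minimum at ωB97X-D/def2-TZVP//B3LYP-D3(BJ)/def2-SVP in the gas phase. The blind forecast of 18.0 kcal/mol for the barrier in electronic energy above the reactant at its lowest located minimum at ωB97X-D/def2-TZVP//B3LYP-D3(BJ)/def2-SVP in the gas phase turned out 4.1 kcal/mol too high.

What of the bond that breaks? The path opens with a B8-C9 distance of 1.58 Å at the reactant end of the path, and the transition state has a B8-C9 distance of 1.77 Å at the transition state. The forecast of 2.05 Å for B8-C9 turned out 0.28 Å too long.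

Now the bond that forms. The path closes with a B8-C1 distance of 1.58 Å at the product end of the path, and the transition state has a B8-C1 distance of 1.75 Å at the transition state. The forecast of 2.05 Å for B8-C1 turned out 0.30 Å too long.

What is the electronic state of these bonds at the saddle point? Charges are IAO charges and bond orders are Wiberg bond orders in the IAO basis, at B3LYP-D3(BJ)/def2-SVP. The bonds to boron stand at a B8-C1 bond order of 0.53 at the transition state and a B8-C9 bond order of 0.51. Around the ring, the transition state shows a C9-C2 bond order of 1.31 and a C4-C7 bond order of 1.43. Beside them stand a C1-C4 bond order of 1.29 and a C7-C2 bond order of 1.42.

Where does the charge lie? Boron has a charge of 0.50 e on B8 at the reactant end of the path and a charge of 0.50 e on B8 at the transition state. The carbon that boron leaves has a charge of -0.26 e on C9 at the reactant end of the path and a charge of -0.20 e on C9 at the transition state. The carbon that receives it has a charge of -0.14 e on C1 at the reactant end of the path and a charge of -0.21 e on C1 at the transition state.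

How many stages does the path have? Along the path the bonds change in one stage.

How far along is the transition state? B8-C1 has made 57% of its change in bond order at the transition state, and B8-C9 has made 46% of its change in bond order. On average the two forming and breaking bonds stand at 52% of their change in bond order, with a synchronicity of 0.90 at the transition state. The blind forecast that the transition state would be central holds: this is a central transition state.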